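Start with what sits on the reacting atoms in this step: `CC[CH:9]=[N+:2]=[N-:1].C[C:6]#[CH:5]>>CC[C@H:9]1[N:2]=[N:1][C:6](C)=[CH:5]1`. You can see that C9 carries an ethyl group and one hydrogen, and that it is bonded to N2, which is bonded to the terminal N1. On the alkyne, C6 carries a methyl group, and C5 carries only a hydrogen. The step drawn here, read from left to right, is a 1,3-dipolar cycloaddition of a diazo compound to an alkyne. What has to change? Two bonds form, C9-C5 and N1-C6, and the product holds a five-membered ring in which C9-N2 drops to a single bond.

How high should the climb be? The forecaster reasoned that the ethyl group would raise the nucleophilicity of C9 somewhat. It reasoned that an unactivated alkyne would offer no strong acceleration. The forecaster argued that a triple bond would have to bend more than a double bond, so an alkyne should react less readily than an alkene. And which way should the energy go? The forecaster reasoned that two new bonds would outweigh the lost pi bond of the alkyne and the pi system of the diazo group. It reasoned that the conjugation of the product would add to that gain.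

Now to the calculation. To keep the numbers straight, unless something else is named, an energy here is an electronic energy at ωB97M-V/def2-TZVP on geometries from B3LYP-D3(BJ)/def2-SVP in the gas phase and a barrier is counted from the separated molecules. The climb comes out as a 15.3 kcal/mol barrier in electronic energy above the separated molecules at ωB97M-V/def2-TZVP//B3LYP-D3(BJ)/def2-SVP in the gas phase. The blind forecast of 14.0 kcal/mol for the barrier in electronic energy above the separated molecules at ωB97M-V/def2-TZVP//B3LYP-D3(BJ)/def2-SVP in the gas phase turned out 1.3 kcal/mol too low, which counts as a hit.

Is that the only figure you can quote for this saddle point? Go through the kinds of energy. Zero-point energy is the vibrational energy that a molecule keeps even in its lowest state. With that term included, you read a 16.5 kcal/mol barrier in electronic energy with zero-point energy above the separated molecules at ωB97M-V/def2-TZVP//B3LYP-D3(BJ)/def2-SVP in the gas phase. Enthalpy brings a 15.8 kcal/mol barrier in enthalpy above the separated molecules at ωB97M-V/def2-TZVP//B3LYP-D3(BJ)/def2-SVP in the gas phase. Next comes a 27.7 kcal/mol barrier in free energy (harmonic, 1 atm) above the separated molecules at ωB97M-V/def2-TZVP//B3LYP-D3(BJ)/def2-SVP in the gas phase. Treat the low modes the other way and you have a 27.8 kcal/mol barrier in free energy (low modes after Grimme, 1 atm) above the separated molecules at ωB97M-V/def2-TZVP//B3LYP-D3(BJ)/def2-SVP in the gas phase. And the standard state? Change it and you find a 25.8 kcal/mol barrier in free energy (harmonic, 1 M) above the separated molecules at ωB97M-V/def2-TZVP//B3LYP-D3(BJ)/def2-SVP in the gas phase. With both changes in place, the figure is a 25.9 kcal/mol barrier in free energy (low modes after Grimme, 1 M) above the separated molecules at ωB97M-V/def2-TZVP//B3LYP-D3(BJ)/def2-SVP in the gas phase.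

What happens when the method changes?
Level after level on the same structures (the saddle point and the minima on both sides, from B3LYP-D3(BJ)/def2-SVP), the barrier in electronic energy above the separated molecules in the gas phase reads 11.9 kcal/mol at B3LYP-D3(BJ)/def2-SVP, 10.4 kcal/mol at B3LYP-D3(BJ)/6-31G(d), 15.0 kcal/mol at M06-2X/6-311+G(d,p), 16.6 kcal/mol at M06-2X/def2-TZVP and 15.3 kcal/mol at ωB97M-V/def2-TZVP. Start from the level of the geometries: going from B3LYP-D3(BJ)/def2-SVP to B3LYP-D3(BJ)/6-31G(d)//B3LYP-D3(BJ)/def2-SVP, in electronic energy in the gas phase, lowers the barrier, counted from the separated molecules, by 1.5 kcal/mol. In the same way, going from B3LYP-D3(BJ)/def2-SVP to M06-2X/6-311+G(d,p)//B3LYP-D3(BJ)/def2-SVP, in electronic energy in the gas phase, raises the barrier, counted from the separated molecules, by 3.1 kcal/mol. Then, going from B3LYP-D3(BJ)/def2-SVP to M06-2X/def2-TZVP//B3LYP-D3(BJ)/def2-SVP, in electronic energy in the gas phase, raises the barrier, counted from the separated molecules, by 4.7 kcal/mol.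

Where does the step lead? The two sides differ by a reaction energy that comes to -58.9 kcal/mol in electronic energy between the separate, relaxed molecules of the two sides at ωB97M-V/def2-TZVP//B3LYP-D3(BJ)/def2-SVP in the gas phase. The blind forecast of -45.0 kcal/mol for the reaction energy in electronic energy between the separate, relaxed molecules of the two sides at ωB97M-V/def2-TZVP//B3LYP-D3(BJ)/def2-SVP in the gas phase turned out 13.9 kcal/mol too high. The path itself shows a reaction energy that comes to -56.2 kcal/mol in electronic energy between the minima at the two ends of the path at ωB97M-V/def2-TZVP//B3LYP-D3(BJ)/def2-SVP in the gas phase. The geometry's own method gives a reaction energy that comes to -52.3 kcal/mol in electronic energy between the minima at the two ends of the path at B3LYP-D3(BJ)/def2-SVP in the gas phase.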